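In `COC(=O)[C:9](/[CH:6]=[N:2]/C(C)(C)C)=[N+:8]=[N-:1]>>COC(=O)[c:9]1[cH:6][n:2](C(C)(C)C)[n:1][n:8]1` one bond has to be made, N2-N1, and no bond has to be broken. The rest of the change lies in bonds that stay in place and alter their order. C6-C9, a single bond as drawn in the reactant, gains double-bond character. N2-C6, a double bond as drawn, drops to a single bond, and so does C9-N8. N8-N1 stays in place as the link between the two nitrogens of the diazo unit. Reading the reactant `COC(=O)[C:9](/[CH:6]=[N:2]/C(C)(C)C)=[N+:8]=[N-:1]` along its chain gives the atoms in sequence: N2, C6, C9, N8, N1. N2 carries the tert-butyl group, C6 carries one hydrogen, and C9 carries the methyl ester group. N8 and N1 form the diazo unit, with a formal positive charge on N8 and a formal negative charge on N1. The drawn double bond between C6 and N2 has the tert-butyl group and C9 on opposite sides. The chain has five atoms and both of its ends are nitrogen, so joining N2 to N1 closes a ring. The product `COC(=O)[c:9]1[cH:6][n:2](C(C)(C)C)[n:1][n:8]1` is a five-membered ring of C9, C6, N2, N1 and N8, a triazole whose three nitrogens stand next to one another. The tert-butyl group stands on the ring atom N2, the ester group stands on C9, and C6 is the ring carbon that bears hydrogen. The product as drawn has no formal charges. No atom leaves and none arrives, so reactant and product share one formula and the step is an isomerisation. What remains to be settled is the height of the barrier to this ring closure. No structure was relaxed in a solvent: each number there rests on single points at the gas-phase geometries and is set against the gas phase; energies are electronic, at B3LYP-D3(BJ)/def2-SVP, the barrier counted from the minimum at the reactant end of the path; 0.5 kcal/mol or less counts as about the same. The calculation gives the ring closure a barrier of 6.0 kcal/mol in the gas phase. The conductor-like model lowers the barrier by 0.2 kcal/mol in acetonitrile and lowers it by 0.1 kcal/mol in toluene: both count as about the same as in the gas phase. SMD lowers the barrier by 0.7 kcal/mol in acetonitrile and lowers it by 0.7 kcal/mol in toluene. For toluene SMD leaves the barrier 0.6 kcal/mol below the conductor-like model's, the larger of the two gaps between the models. The charges are IAO charges. The labelled atoms are N2, C6, C9, N8 and N1, the five atoms of the chain as drawn: at them N2-N1 forms, C6-C9 gains double-bond character, N2-C6 and C9-N8 drop to single bonds, and N8-N1 changes its bond order. The labelled atoms bear 0.18 e less charge, whatever its sign, at the transition state than at the reactant end of the path. Take 100 steps computed alike whose labelled atoms bear over 0.10 e less charge, signs aside, at the transition state: acetonitrile in the conductor-like model lowers the barrier in 31 of them, leaves it about the same in 35 and raises it in 34; this step is among the 35 with about the same barrier; in SMD acetonitrile lowers this step's barrier.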